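Both paths begin from the same pair of molecules, the azide `CS(=O)(=O)[N:3]=[N+:9]=[N-:4]` and the alkyne `COC(=O)OC[C:5]#[CH:1]`. In the azide, N3 carries the methanesulfonyl group, N9 is the central nitrogen and N4 is the terminal one. In the alkyne, C5 carries the methylene of the methyl carbonate chain, and C1 is the terminal carbon, bearing its hydrogen. These labels give the paths their names: C5 is the substituted carbon, N3 the substituted nitrogen. Each path joins the two molecules through two new bonds. Each product contains a five-membered ring made of C1, C5, N3, N9 and N4, with N9 between the other two nitrogens. The methanesulfonyl group and the carbonate chain stay intact on both sides of the arrow.

The fork lies in which carbon meets which nitrogen. On the path named substituted carbon at substituted nitrogen, drawn as `CS(=O)(=O)[N:3]=[N+:9]=[N-:4].COC(=O)OC[C:5]#[CH:1]>>COC(=O)OC[c:5]1[n:3](S(C)(=O)=O)[n:9][n:4][cH:1]1`, N3-C5 and N4-C1 form. Its product is `COC(=O)OCc1cnnn1S(C)(=O)=O`, in which the ring nitrogen bearing the sulfonyl group is bonded to the carbon bearing the chain. On the path named substituted carbon at terminal nitrogen, drawn as `CS(=O)(=O)[N:3]=[N+:9]=[N-:4].COC(=O)OC[C:5]#[CH:1]>>COC(=O)OC[c:5]1[n:4][n:9][n:3](S(C)(=O)=O)[cH:1]1`, N3-C1 and N4-C5 form. Its product is `COC(=O)OCc1cn(S(C)(=O)=O)nn1`, in which the ring nitrogen bearing the sulfonyl group is bonded to the carbon bearing hydrogen. The two products are isomers, and this connectivity is all that separates them. Three questions are open. How far has each new bond come at each transition state? How high is each barrier? Where do the two transition states differ in their charges? What follows concerns the computed structures and energies of these two paths.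

Charges are IAO charges and bond orders are Wiberg bond orders in the IAO basis, at B3LYP-D3(BJ)/def2-SVP. Take the path to the substituted nitrogen. Its optimised saddle point has lengths of 2.21 Å for N3-C5 and 2.13 Å for N4-C1 at the transition state of the substituted carbon at substituted nitrogen path. Has one of these two bonds come further than its partner? N4-C1 and N3-C5 are about equally far along at the transition state of the substituted carbon at substituted nitrogen path. Now the rival path, where the carbons have exchanged their nitrogen partners. Its saddle point has lengths of 2.13 Å for N3-C1 and 2.22 Å for N4-C5 at the transition state of the substituted carbon at terminal nitrogen path. The same question applies here, and in the calculation N3-C1 and N4-C5 are about equally far along at the transition state of the substituted carbon at terminal nitrogen path. Where do these structures stand along the way from the separated molecules to the ring? The transition state is early in both paths.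

The heights of the barriers come next. The level is ωB97M-V/def2-TZVP//B3LYP-D3(BJ)/def2-SVP in the gas phase, the energies are given in electronic energy and a barrier is counted from the separated molecules, unless something else is named. Setting the two saddle points side by side, from the substituted carbon at terminal nitrogen path to the substituted carbon at substituted nitrogen path the barrier in electronic energy above the separated molecules at ωB97M-V/def2-TZVP//B3LYP-D3(BJ)/def2-SVP in the gas phase goes down by 2.5 kcal/mol, from 18.8 kcal/mol to 16.3 kcal/mol. On these barriers, the substituted carbon at substituted nitrogen path is favoured over the substituted carbon at terminal nitrogen path, of the paths computed.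

Beyond the saddle points lie the two rings. The isomer with the sulfonyl group beside the chain-bearing carbon comes with a reaction energy on the substituted carbon at substituted nitrogen path of -68.7 kcal/mol in electronic energy between the separate, relaxed molecules of the two sides at ωB97M-V/def2-TZVP//B3LYP-D3(BJ)/def2-SVP in the gas phase. Its partner isomer comes with a reaction energy on the substituted carbon at terminal nitrogen path of -69.7 kcal/mol in electronic energy between the separate, relaxed molecules of the two sides at ωB97M-V/def2-TZVP//B3LYP-D3(BJ)/def2-SVP in the gas phase.

What do the charges at the two saddle points show? Begin with the nitrogen that carries the methanesulfonyl group, where the charge on N3 at the transition state of the substituted carbon at substituted nitrogen path, -0.46 e, is more negative than that at the transition state of the substituted carbon at terminal nitrogen path, -0.42 e. At the terminal nitrogen of the azide, the charge on N4 at the transition state of the substituted carbon at terminal nitrogen path, -0.12 e, and that at the transition state of the substituted carbon at substituted nitrogen path, -0.11 e, are about the same. The two carbons of the former alkyne can be read in the same way, the chain-bearing atom named ahead of the terminal one. One saddle point has -0.01 e on C5 at the transition state of the substituted carbon at substituted nitrogen path and -0.21 e on C1. The other has -0.07 e on C5 at the transition state of the substituted carbon at terminal nitrogen path and -0.17 e on C1.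

There remains the pair of barriers from the geometry calculation, where the barrier in electronic energy above the separated molecules at B3LYP-D3(BJ)/def2-SVP in the gas phase on the substituted carbon at terminal nitrogen path, 12.1 kcal/mol, is higher than that on the substituted carbon at substituted nitrogen path, 7.8 kcal/mol.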